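In `C/[N:4]=[N+:6](\C)[N-:1]C(=O)OC`, N1 carries the ester group and a formal negative charge, N6 carries a methyl group and a formal positive charge, and N4 carries the other methyl group. N6 stands between N1 and N4. In the alkene `[CH2:2]=[CH2:9]`, C2 and C9 carry hydrogen alone. Two bonds form, N4-C2 and N1-C9. C2-C9 drops to a single bond, and N4-N6 drops to a single bond. The reacting atoms form a ring of five atoms at the transition state, and `COC(=O)[N:1]1[CH2:9][CH2:2][N:4](C)[N:6]1C` keeps the chain of three nitrogens inside a five-membered ring closed by C2 and C9.

The forecaster reasoned that the ester group would draw the negative charge on N1 into its carbonyl. The dipole should then be a weaker nucleophile toward the unactivated alkene. The forecaster argued that this would raise the barrier relative to simpler dipoles. The forecaster expected the step to release energy, with two new nitrogen-carbon sigma bonds paid for by the carbon-carbon pi bond and the nitrogen pi system. The forecaster also thought that repulsion among the lone pairs of three adjacent nitrogens would trim that release, and it expected the lost ester conjugation to trim it as well.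

For the numbers that come next, barriers are counted from the separated molecules; unless something else is named they are given in electronic energy, in the gas phase, at ωB97M-V/def2-TZVP//B3LYP-D3(BJ)/def2-SVP. The calculation gives a barrier of 10.5 kcal/mol in electronic energy above the separated molecules at ωB97M-V/def2-TZVP//B3LYP-D3(BJ)/def2-SVP in the gas phase for this step. As for the climb itself, the blind forecast of 15.0 kcal/mol for the barrier in electronic energy above the separated molecules at ωB97M-V/def2-TZVP//B3LYP-D3(BJ)/def2-SVP in the gas phase was 4.5 kcal/mol too high. For the whole reaction, the computed result is a -49.5 kcal/mol reaction energy in electronic energy between the separate, relaxed molecules of the two sides at ωB97M-V/def2-TZVP//B3LYP-D3(BJ)/def2-SVP in the gas phase. The blind forecast of -33.0 kcal/mol for the reaction energy in electronic energy between the separate, relaxed molecules of the two sides at ωB97M-V/def2-TZVP//B3LYP-D3(BJ)/def2-SVP in the gas phase was 16.5 kcal/mol too high.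

The next question is what other levels of theory make of the same geometries. Keeping the structures of the saddle point and of the minima on both sides as B3LYP-D3(BJ)/def2-SVP gave them, the barrier in electronic energy above the separated molecules in the gas phase is 4.6 kcal/mol at B3LYP-D3(BJ)/def2-SVP, 11.3 kcal/mol at B3LYP/6-31G(d), 5.0 kcal/mol at M06-2X/6-31G(d), 12.3 kcal/mol at ωB97X-D/def2-TZVP and 10.5 kcal/mol at ωB97M-V/def2-TZVP. Taken one at a time, in electronic energy in the gas phase, the change from B3LYP-D3(BJ)/def2-SVP to B3LYP/6-31G(d)//B3LYP-D3(BJ)/def2-SVP raises the barrier, counted from the separated molecules, by 6.7 kcal/mol. Likewise, in electronic energy in the gas phase, the change from B3LYP-D3(BJ)/def2-SVP to ωB97X-D/def2-TZVP//B3LYP-D3(BJ)/def2-SVP raises the barrier, counted from the separated molecules, by 7.7 kcal/mol. In the remaining comparison, in electronic energy in the gas phase, the change from B3LYP-D3(BJ)/def2-SVP to M06-2X/6-31G(d)//B3LYP-D3(BJ)/def2-SVP moves the barrier, counted from the separated molecules, by 0.4 kcal/mol, which counts as about the same.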